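`O=[C:9]=[C:6](O)[CH:7](O)[O:1][CH3:4]`

The forecaster thought first of a ring of reacting atoms in which H4 would be handed from the methyl carbon C4 to the ketene carbon C9. The forecaster reasoned that C9 should pull strongly on the hydrogen, so that the transfer would have hydride character. It reasoned that O1 should support positive charge growing on C4, and that the hydroxyl group on C7 should do the same for C7 as C7-O1 loosens. The forecaster argued that related cleavages of allyl ethers would set the scale for the barrier, and that the reactive ketene carbon and the acetal-like breaking bond should bring it down from there. It thought that the ketene would have to bend to receive H4, which should give part of that saving back. For the geometry, the forecaster pictured H4 roughly between its two carbons and slightly nearer C4, and it inferred the C9-H4 distance from that. It expected C7-O1 to be clearly stretched, since the neighbouring hydroxyl group should weaken it. The forecaster judged that the conjugated product and the loss of the ketene should roughly offset the cost of splitting one molecule into two. From such balanced energetics and the position of the hydrogen, it concluded that the transition state would be central.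

The structures themselves are quickly read. The reactant is `O=[C:9]=[C:6](O)[CH:7](O)[O:1][CH3:4]`, and the products are `O=[CH:9]/[C:6](O)=[CH:7]\O` and `[O:1]=[CH2:4]`. Between the two sides C9-H4 forms, while C4-H4 breaks and C7-O1 breaks. In the drawn structures C4-O1 rises to a double bond, C7-C6 rises to a double bond, and C6-C9 drops to a single bond. The reacting atoms H4, C4, O1, C7, C6 and C9 form a ring of six atoms at the transition state.

The energies are electronic energies at B3LYP-D3/TZVP in the gas phase, each side as the set optimised it, each molecule on its own: the energies and the saddle point come from the RGD1 data set, which assigned the saddle point to this reaction with a trained classifier and reports no path followed from it at a DFT level. Ours are the bond orders (Wiberg, IAO basis) and the IAO charges, at B3LYP-D3(BJ)/def2-SVP on the set's geometries.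

The hydrogen comes first. The optimised saddle point has a C9-H4 distance of 1.57 Å at the transition state. On this forming bond, the forecast of 1.45 Å for C9-H4 is 0.12 Å shorter than the calculated value and counts as a hit. The bond that H4 gives up appears with a C4-H4 distance of 1.27 Å and a C4-H4 bond order of 0.61. The carbon-oxygen cleavage is the next question, and here the calculation finds a C7-O1 distance of 2.21 Å. The forecast of 1.95 Å for C7-O1 is 0.26 Å shorter than the calculated value. In terms of bond order, the bond order of C7-O1 at the transition state, 0.23, is smaller than that of C4-H4, 0.61.

How far has each bond come? For the two bonds to hydrogen, C9-H4 has made 32% of its change in bond order at the transition state, and C4-H4 has made 36% of its change in bond order. For the cleavage, C7-O1 has made 75% of its change in bond order. Over the set, on average the three forming and breaking bonds stand at 48% of their change in bond order, and the same analysis yields a synchronicity of 0.71 at the transition state. As to the look of the saddle point, the blind forecast that the transition state would be central holds: the transition state is central.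

The energies remain. The two sides are separated by a -0.3 kcal/mol reaction energy. The back reaction meets a reverse barrier of 47.4 kcal/mol above the separate products. In the forward direction the computed result is a barrier above the reactant that comes to 47.2 kcal/mol. Against that figure, the blind forecast of 30.0 kcal/mol for the barrier lies 17.2 kcal/mol under the calculated value.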